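`c1c[c:4]([N+:2]#[C-:6])ccc1C1CC1`

C4-C6 has to be made and C4-N2 has to be broken in the step `c1c[c:4]([N+:2]#[C-:6])ccc1C1CC1>>c1c[c:4]([C:6]#[N:2])ccc1C1CC1`. The step drawn here, read from left to right, is a rearrangement of an isocyanide to a nitrile.

Read the two sides atom by atom before trusting anything else. On the left, C4 is a carbon of the six-membered ring and carries N2; N2 bears a formal positive charge, and C6 bears a formal negative charge and is bonded to N2 alone. On the right, C4 carries C6, N2 is the terminal atom, and there are no formal charges. A triple bond between N2 and C6 is drawn on both sides, so that pair of atoms stays linked while its point of attachment at C4 passes from one atom to the other. The ring carbon opposite C4 bears a cyclopropyl group, and no bond of that three-membered ring stands among those that change. Both sides hold the same atoms, so nothing enters or leaves in this step. What has to be watched is a single ring carbon, C4, exchanging one neighbour for another.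

What has to be known? How high does the energy stand on the way across? Where on the path does the transition state lie? Do C4-C6 and C4-N2 change together, or one after the other? How many stages does the path have? And how do its two ends compare in energy? The drawing stops here, and the rest has to come from the calculation, each number in its turn.

Two conventions have to stand before any number can be weighed. Barriers are counted from the minimum at the reactant end of the path; unless something else is named they are given in electronic energy, in the gas phase, at B3LYP-D3(BJ)/def2-SVP. Bond orders are Wiberg bond orders in the IAO basis and charges are IAO charges.

The thing to look at along the path is C4 and its two partners, C6 and N2, with each distance read beside its bond order. In the calculation, at 3% of the stretch of the path in which the bonds change the electronic energy at B3LYP-D3(BJ)/def2-SVP in the gas phase is 20.4 kcal/mol above the minimum at the reactant end of the path, with C4-C6 at 2.28 Å (bond order 0.05), C4-N2 at 1.43 Å (0.96).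

One point is only one point, and a sceptic wants the same pair of contacts again, this time near the middle of the stretch. On the computed path, at 51% of that stretch the energy is 39.9 kcal/mol, with C4-C6 at 1.73 Å (bond order 0.52), C4-N2 at 1.64 Å (0.63). The point at 51% of that stretch is not the path's end: its energy stands 59.5 kcal/mol above the minimum at the product end of the path. The calculation gives a reaction energy of -19.6 kcal/mol in electronic energy between the minima at the two ends of the path at B3LYP-D3(BJ)/def2-SVP in the gas phase.

How many stages lie between the two ends? The path has a single stage.

Where does the transition state lie? The transition state lies at 64% of the stretch of the path in which the bonds change, and judged by how far the bond changes have come, the transition state is late.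

How high is it? The height comes out as a 41.8 kcal/mol barrier in electronic energy above the minimum at the reactant end of the path at B3LYP-D3(BJ)/def2-SVP in the gas phase. Beside it stands a 37.0 kcal/mol barrier in electronic energy above the minimum at the reactant end of the path at ωB97M-V/def2-TZVP//B3LYP-D3(BJ)/def2-SVP in the gas phase.

That leaves the question about the two bonds: do they change together, or one after the other? C4-C6 reaches half of its change at 53% of the stretch of the path in which the bonds change, and C4-N2 reaches half of its change at 57% of that stretch.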